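`[CH:9]#[N+:5][CH2-:2].Clc1cccc([C:4]#[CH:1])c1>>Clc1cccc([C:4]2=[CH:1][CH2:2][N:5]=[CH:9]2)c1`

`[CH:9]#[N+:5][CH2-:2].Fc1c(F)c(F)c([C:4]#[CH:1])c(F)c1F>>Fc1c(F)c(F)c([C:4]2=[CH:1][CH2:2][N:5]=[CH:9]2)c(F)c1F`

The two reactions shown share their class: either one, taken from left to right as drawn, is a 1,3-dipolar cycloaddition of a nitrile ylide to an alkyne.

One change between the two drawings: the group on C4 is 3-chlorophenyl in the 3-chlorophenyl member and pentafluorophenyl in the pentafluorophenyl member. Left-hand side, both members: two molecules. The shared one is the nitrile ylide, an open chain running C9, N5, C2. C9 is the end carbon with one hydrogen and a triple bond to N5, N5 has the formal positive charge, and C2 is a methylene end with the formal negative charge. The other molecule is a terminal alkyne, with C4 and C1 joined by a triple bond. Right-hand side, both members: one molecule with a five-membered ring and no formal charges. Going round the ring: C4, C1, C2, N5, C9, back to C4. New on the right are C9-C4 and C2-C1. Nothing is gone outright. Two triple bonds are drawn double on the right: C4-C1, and the carbon-nitrogen bond between C9 and N5. Position of the changed group: on C4 on both sides, so directly on an atom whose bonds change. On the right, that makes it a substituent on the ring. Its own substituents are further off: the 3-chlorophenyl ring has one chlorine, meta to the carbon attached to C4, and the pentafluorophenyl ring has fluorine on all five remaining ring carbons.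

A reaction energy is, for both members, the difference between the separate, relaxed molecules of the two sides, left-hand side subtracted from right-hand side; the same structures, those optimised in the gas phase, are used in both media; neither the kind of energy nor the level changes: each number is an electronic reaction energy at B3LYP-D3(BJ)/def2-SVP; which member has the lower, that is the more negative, reaction energy is said only for differences above 1.0 kcal/mol.

The 3-chlorophenyl member's reaction energy in the gas phase amounts to -92.2 kcal/mol, the pentafluorophenyl member's to -93.8 kcal/mol; the difference comes to 1.6 kcal/mol, and the lower value belongs to the pentafluorophenyl member.

For the reaction energy in a conductor-like polarizable continuum model of acetonitrile the calculation returns -91.6 kcal/mol for the 3-chlorophenyl member and -92.6 kcal/mol for the pentafluorophenyl member; with a difference of 1.0 kcal/mol no lower member is named.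

The difference, the pentafluorophenyl member's reaction energy less the 3-chlorophenyl member's, is itself a reaction energy: that of a formal exchange, the pentafluorophenyl member's reaction run forwards and the 3-chlorophenyl member's run backwards.

As the medium changes, the 3-chlorophenyl member's reaction energy shifts by +0.6 kcal/mol, the pentafluorophenyl member's by +1.2 kcal/mol; the difference was -1.6 kcal/mol and becomes -1.0 kcal/mol: a change of 0.6 kcal/mol.

The count for this class covers 175 pairs built from 187 reactions: 0.3 kcal/mol is the median size of a difference's change, 1.0 kcal/mol that of a reaction energy's shift; in eight pairs out of ten the change is 0.6 kcal/mol or less; a lower member can be named in the gas phase in 99 pairs: in the conductor-like model of acetonitrile the same member is lower in 87, the other in none, and the call is too close in 12; this pair was itself counted.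

For one more pair from the class, take the difference as it stands in the gas phase and use that value in the conductor-like model of acetonitrile: eight pairs out of ten stay within 0.6 kcal/mol; the lower member stays the lower in 87 of 99 pairs that can be ranked; one reaction energy alone shifts by 1.0 kcal/mol in the median, at least double the 0.3 kcal/mol of a difference; the accuracy of the continuum model is not what these counts test.

This pair's own difference changes by 0.6 kcal/mol between the two settings, within the rule's 0.6 kcal/mol; and a ranking is possible in the gas phase (the pentafluorophenyl member lower) but not in the conductor-like model of acetonitrile.

How often such an estimate holds was counted on some computed cases of the class; for further cases it may hold less often.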